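The trimethylsiloxy member is drawn as `C[Si](C)(C)O[C:7]1=[CH:8][C@@H:6](C)[S:2](=O)(=O)[CH2:9]1>>C[Si](C)(C)O[C:7](/[CH:8]=[CH:6]/C)=[CH2:9].O=[S:2]=O`, and the 2-furyl member as `C[C@H:6]1[CH:8]=[C:7](c2ccco2)[CH2:9][S:2]1(=O)=O>>C/[CH:6]=[CH:8]/[C:7](c1ccco1)=[CH2:9].O=[S:2]=O`. The pair shown is made of two reactions of a single class: each time, from left to right as drawn, a cheletropic loss of sulfur dioxide from a 3-sulfolene to a diene.

The single change between the two members is the group on C7: the trimethylsiloxy member carries a trimethylsiloxy group there, attached through its oxygen atom, and the 2-furyl member carries a 2-furyl group, attached through a carbon atom of the furan ring. On the left-hand side of each reaction stands one molecule, a five-membered ring with one sulfur atom that bears two oxygen atoms. Its ring atoms run S2, C6, C8, C7, C9 and back to S2; C6 bears a methyl group, C9 is a methylene carbon, and C7 and C8 share the ring's double bond. On the right-hand side stand two molecules: sulfur dioxide, which holds S2, and an open-chain diene. In both reactions C6-S2 and C9-S2 break. C6-C8 rises to a double bond, C7-C9 rises to a double bond, and C8-C7 drops to a single bond. On each side the changed group stands directly on C7, an atom whose bonds change; in the diene, C7 is the inner carbon bonded to C8 and to the terminal methylene carbon C9.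

Right-hand side less left-hand side, taken between the separate, relaxed molecules of the two sides: that is either member's reaction energy; structures are not part of the comparison: reactants and products are those of B3LYP-D3(BJ)/def2-SVP, and so are the harmonic frequencies; which member has the lower, that is the more negative, reaction energy is said only for differences above 1.0 kcal/mol; neither the level nor the medium changes: each number is a reaction energy at B3LYP-D3(BJ)/def2-SVP in the gas phase; zero-point correction means adding, for each molecule, the energy that its harmonic vibrations keep at absolute zero. The reaction energies in electronic energy are 8.6 kcal/mol (the trimethylsiloxy member) and 12.0 kcal/mol (the 2-furyl member), so that the trimethylsiloxy member lies 3.4 kcal/mol lower. In the zero-point-corrected energy the reaction energy of the trimethylsiloxy member is 4.6 kcal/mol and that of the 2-furyl member 8.3 kcal/mol; the trimethylsiloxy member's reaction energy is the lower of the two, by 3.7 kcal/mol. Run the 2-furyl member's reaction forwards and the trimethylsiloxy member's backwards, on paper: the energy of that exchange is the 2-furyl member's reaction energy less the trimethylsiloxy member's. The shifts from electronic energy to the zero-point-corrected energy are -4.0 kcal/mol (the trimethylsiloxy member) and -3.7 kcal/mol (the 2-furyl member); with its sign, the difference is +3.4 kcal/mol before and +3.7 kcal/mol after the change, 0.3 kcal/mol apart. For 406 counted pairs from 286 reactions of the class, a pair's difference changes by a median of 0.2 kcal/mol, against 3.5 kcal/mol for a reaction energy alone, both as sizes; in eight pairs out of ten the change is 0.3 kcal/mol or less; a lower member can be named in electronic energy in 299 pairs: in the zero-point-corrected energy the same member is lower in 292, the other in none, and the call is too close in 7; the pairs counted for the class include this pair. For one more pair from the class, carry the difference in electronic energy over unchanged; eight times out of ten the difference in the zero-point-corrected energy lies within 0.3 kcal/mol of that; the ranking is kept in 292 of 299 ranked pairs; one reaction energy alone shifts by 3.5 kcal/mol in the median, at least double the 0.2 kcal/mol of a difference; the accuracy of the harmonic treatment is not what these counts test. In this pair the difference changes by 0.3 kcal/mol, within the rule's 0.3 kcal/mol; the ranking is the same both times: the trimethylsiloxy member lies lower in electronic energy and in the zero-point-corrected energy.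

How often such an estimate holds was counted on some computed cases of the class; for further cases it may hold less often.

On the same geometries the more reliable ωB97M-V/def2-TZVP gives electronic reaction energies of +16.6 kcal/mol for the trimethylsiloxy member and +20.1 kcal/mol for the 2-furyl member.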